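Which bonds between the labelled atoms have to be made and broken in `COC[C:1]([N-:6][N+:3]#[C:2]C)=[O:5]>>COC[c:1]1[n:6][n:3][c:2](C)[o:5]1`?

The step drawn here, read from left to right, is a ring closure of an N-acyl nitrile imine to a 1,3,4-oxadiazole.

The one new bond is C2-O5, and it closes the ring. No bond breaks as drawn. C1-O5 drops from a double bond to a single bond, N6-C1 rises to a double bond, and C2-N3 drops from a triple bond to a double bond. The reactant, `C[C:2]#[N+:3][N-:6][C:1](=[O:5])COC`, is one open-chain molecule with two formal charges, a positive one on N3 and a negative one on N6. O5 is its carbonyl oxygen, and C2 is the carbon at the end of its triple bond. The product, `COC[c:1]1[n:6][n:3][c:2](C)[o:5]1`, is one molecule with no formal charges, and its five-membered ring holds two carbons, two nitrogens and one oxygen. C2 carries a methyl group, and C1 carries a methoxymethyl group.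

For both reaction energies the reactant side's energy is taken off the product side's: a difference between the reactant and the product, each at its lowest located minimum; in this class one molecule becomes another; the level is B3LYP-D3(BJ)/def2-SVP in the gas phase, for geometries and harmonic frequencies too; each species counts as an ideal gas at 1 atm, 298.15 K. The electronic reaction energy of this step, -31.5 kcal/mol, becomes -27.8 kcal/mol in free energy: the correction amounts to +3.7 kcal/mol. Zero-point energy and thermal enthalpy give +1.0 kcal/mol of the correction, the entropy term +2.7 kcal/mol. Over 14,077 computed steps of every class in which one molecule becomes another (up to 26 non-hydrogen atoms), the middle one of the corrections is 0.0 kcal/mol; four in five stay between -1.7 kcal/mol and +2.8 kcal/mol; for any such step of a class not counted here the electronic reaction energy stands as the estimate; margin 2.8 kcal/mol. The 134 steps counted for this class have their median correction at +3.7 kcal/mol, and four in five of the corrections lie between +3.3 kcal/mol and +4.4 kcal/mol; the step told here stands inside that range. For a further step of the class: add 3.7 kcal/mol to its electronic reaction energy to obtain the one in free energy; margin 0.7 kcal/mol, as far as that range reaches from the median; what the margin covers is the correction's spread, not the error of a reaction energy. On this step the coarser rule adds nothing: -31.5 kcal/mol against -27.8 kcal/mol computed, 3.7 kcal/mol apart, outside the coarser rule's margin of 2.8 kcal/mol. The class's rule on this step: -31.5 kcal/mol plus 3.7 kcal/mol gives -27.8 kcal/mol, which is the computed value to the tenth; on this step the class's rule is the closer of the two. This step's electronic reaction energy is better taken from ωB97M-V/def2-TZVP, which on the same geometries gives -40.4 kcal/mol.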